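Start with what stays the same on both sides of the step: every bond, every ring, every atom's neighbours. Start and end are drawn alike, and only the arrangement about one bond differs. Here is molecule A: `c1(C2CCCCC2)nc2[cH:7][c:6]([NH:2][C:4]([CH:5]3CC3)=[O:1])c(cc2[nH]1)N1CCCC1`. Here is molecule B: `[cH:9]1ccc(C#N)c[c:12]1[C:14](=[O:13])[NH:11][c:8]1n(-c2cccc(OC)c2)c2c(n1)cc(cn2)C(=O)N1CCCCC1`.

In each the step is a rotation around the bond from carbon to nitrogen of an N-aryl amide. Look at the moving part and you find the same unit twice: a carbonyl carbon bonded to a nitrogen, and that nitrogen carrying one hydrogen and one carbon of an aromatic ring. Now look at what differs there. At C4 of the first drawing hangs a cyclopropane ring, joined through C5, whereas C14 of the second carries a benzene ring with a cyano group, joined through C12. On the nitrogen side, N2 is bonded to C6, a carbon on the benzene half of a benzimidazole, and the ring carbon next to C6 holds a pyrrolidine ring. N11 is instead bonded to C8, the carbon between the two nitrogens of an imidazole ring fused to a pyridine, and one of those nitrogens bears a methoxyphenyl group.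

A neural network potential named OrbMol v2 produced the energies and structures. Take the first drawing and walk along the path. Which atoms change sides? C6 and H2 of molecule A trade places: C6 is on the side of O1 in the starting form, H2 in the final form. How do they get past each other? At the top of the barrier both groups on N2 of molecule A lean toward O1, one on each face of the carbonyl plane. What happens to the bond itself? At the top of the barrier C4-N2 of molecule A comes to 1.44 Å; it is 1.36 Å in the starting form and 1.37 Å in the final form. And the nitrogen? The total of the bond angles around N2 of molecule A reads about 335° at the top of the barrier, against 360° in the starting form and 358° in the final form. Does anything else move? A turn about N2-C6 of molecule A comes with the motion. The departure from flat about N2-C6 of molecule A is about 15° in the starting form, about 60° at the top of the barrier and about 45° in the final form.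

Now put the same questions to the second drawing. Which atoms change sides here? H11 and C8 of molecule B trade places: H11 is on the side of O13 in the starting form, C8 in the final form. At the top of the barrier H11 and C8 of molecule B straddle the carbonyl plane and lean toward O13. What does the bond do? C14-N11 of molecule B is 1.39 Å in the starting form, 1.45 Å at the top of the barrier and 1.37 Å in the final form. And the nitrogen? The angle sum at N11 of molecule B goes from 359° in the starting form to about 340° at the top of the barrier and to 360° in the final form. What else moves? The group joined through C8-N11 of molecule B turns as well. C14-C12 of molecule B turns as well on the way. In the starting form the departure from flat about C14-C12 of molecule B is about 30°, at the top of the barrier about 10°, in the final form about 20°.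

Now for the energies, and first a word on where they come from. The potential mimics ωB97M-V with def2-TZVPD. Next, fix the scale you read them on. The zero is the starting form, in gas-phase electronic energy. The two steps cost you a climb of 16.2 kcal/mol to the saddle point for molecule A and a climb of 9.4 kcal/mol to the saddle point for molecule B. One starting conformer of each molecule was followed. Where does each path end? The second minimum of molecule A sits 4.7 kcal/mol above the first. Counted from the start, the final form of molecule B is 1.2 kcal/mol higher. Your tally then gains a barrier of 11.5 kcal/mol for the way back of molecule A, and beside it 8.2 kcal/mol for the reverse step of molecule B. Each molecule has one computed transition state here, and others may exist. Now set the two climbs side by side. Molecule A has the higher barrier, 6.8 kcal/mol above that of molecule B. Before you credit the amide alone, look back at the two drawings. The molecules differ in more than the groups next to the axis.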